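Which groups sit on or next to the reacting atoms in `C[C:6]([CH:4]=[CH2:1])=[CH2:5].C[C:8](c1ccccc1)=[S:3]>>C[C:6]1=[CH:4][CH2:1][S:3][C@@:8](C)(c2ccccc2)[CH2:5]1`? In the thiocarbonyl compound `C[C:8](=[S:3])c1ccccc1`, C8 carries a methyl group and a phenyl ring and is doubly bonded to S3. In the diene `[CH2:1]=[CH:4][C:6](=[CH2:5])C`, C1 and C5 are the two methylene ends, C4 bears one hydrogen, and C6, the neighbour of C5, bears a methyl group.

The step drawn here, read from left to right, is a hetero-Diels-Alder reaction of a diene with a thiocarbonyl compound.

What stands on the right-hand side? Two molecules on the left give one molecule on the right, `C[C:6]1=[CH:4][CH2:1][S:3][C@@:8](C)(c2ccccc2)[CH2:5]1`. This product is a ring of six atoms: five carbons and one sulfur. S3 lies between C1 and C8, and C5 lies between C8 and C6. C1 and C5 are now the methylene carbons of the ring. C8 is a stereocentre, drawn with one configuration.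

Which bonds are new, and which bonds change? Two bonds form. C5-C8 is a new bond between a methylene end of the diene and the thiocarbonyl carbon. C1-S3 is a new bond between the other methylene end and the sulfur. C8-S3 drops to a single bond. C4-C1 drops to a single bond. C5-C6 drops to a single bond. C6-C4 rises to a double bond.

The comparison is of electronic energies in the gas phase; the two levels differ in how the energy is computed, not in the structures: the geometries are those of B3LYP-D3(BJ)/def2-SVP; by reaction energy is meant the difference between the separate, relaxed molecules of the two sides.

At M06-2X/def2-TZVP this step's reaction energy is -36.6 kcal/mol; at ωB97M-V/def2-TZVP it is -39.1 kcal/mol; that is a shift of -2.5 kcal/mol.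

Within the class, over 160 counted steps, the median shift is -2.8 kcal/mol, with eight of ten between -4.3 kcal/mol and -1.4 kcal/mol; among those counted, this step lies inside that span.

For a further step of this class, the reaction energy at ωB97M-V/def2-TZVP is estimated as the one at M06-2X/def2-TZVP less 2.8 kcal/mol, allowing 1.5 kcal/mol, as far as that span reaches from the median; that margin is on the change of level alone; in this class the margin exceeds half of the median shift (1.5 kcal/mol against 2.8 kcal/mol): eight of ten counted steps shift the same way, by anything from -4.3 kcal/mol to -1.4 kcal/mol, so the rule gives the direction rather than the size.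

On this step: -36.6 kcal/mol less 2.8 kcal/mol gives -39.4 kcal/mol, where ωB97M-V/def2-TZVP gives -39.1 kcal/mol; the difference, 0.3 kcal/mol, is inside the margin; taken over unchanged, the value at M06-2X/def2-TZVP would lie 2.5 kcal/mol from the one at ωB97M-V/def2-TZVP.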